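`FC(F)(F)[C:8]#[CH:1].Cl[B:7](Cl)[Cl:5]`

You have three bonds to deal with today: C1-B7 and C8-Cl5 have to be made, and B7-Cl5 has to be broken. They belong to this reaction: `FC(F)(F)[C:8]#[CH:1].Cl[B:7](Cl)[Cl:5]>>FC(F)(F)/[C:8](=[CH:1]/[B:7](Cl)Cl)[Cl:5]`. As drawn, from left to right, this step is a haloboration of an alkyne, boron and the halogen adding to one side over four centres.

What do you have on the left? Two molecules. One is an alkyne, a chain of three carbon atoms whose triple bond runs between C1 and C8. C1 is the terminal carbon and carries a hydrogen, while C8 carries the trifluoromethyl group. The other molecule is boron trichloride, with B7 at its centre and three chlorine atoms around it, one of them labelled Cl5.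

And on the right? One molecule, an alkene with a dichloroboryl group on C1 and a chlorine atom on C8. Where has Cl5 gone? It has left B7 and now sits on C8. What has B7 received in exchange? A new bond to C1, the terminal carbon. C1-C8 is drawn as a triple bond on the left and as a double bond on the right. How does the alkene stand as drawn? B7 and Cl5 lie on the same side of C1-C8, and the trifluoromethyl group lies on the side opposite B7.

A reaction energy here is the product side's energy less the reactant side's, taken between the separate, relaxed molecules of the two sides; everything here is at B3LYP-D3(BJ)/def2-SVP in the gas phase, the geometries and harmonic frequencies too; in this class two molecules become one; 298.15 K, every species an ideal gas at 1 atm. The correction of this step is +12.7 kcal/mol: its reaction energy is -25.0 kcal/mol in electronic energy and -12.3 kcal/mol in free energy. The entropy term alone comes to +10.3 kcal/mol: the product is one molecule where two moved and turned freely, and that motion is now vibration; the remaining +2.4 kcal/mol of the correction comes from zero-point energy and thermal enthalpy. Over 22,021 computed steps of every class in which two molecules become one (up to 28 non-hydrogen atoms), around a median of +18.1 kcal/mol, four in five of the corrections lie from +16.1 kcal/mol to +19.7 kcal/mol; where no class is known, add 18.1 kcal/mol to the electronic reaction energy and keep a margin of 2.0 kcal/mol. That count is mostly of cycloadditions, though, and a whole class of any kind can lie outside its margin, often at about 15 kcal/mol. Among 62 counted steps of this class the median correction is +13.7 kcal/mol; +12.6 kcal/mol to +14.6 kcal/mol holds four in five; this step lies inside that range. For a further step of the class: add 13.7 kcal/mol to its electronic reaction energy to obtain the one in free energy; margin 1.1 kcal/mol (how far that range reaches from its median); such a margin covers the correction alone and says nothing of how accurate either reaction energy is. This step by the coarser rule: -6.9 kcal/mol, against -12.3 kcal/mol from the calculation, a gap of 5.4 kcal/mol, outside that rule's margin of 2.0 kcal/mol. By the class's rule the estimate is -25.0 kcal/mol plus 13.7 kcal/mol, or -11.3 kcal/mol: a gap of 1.0 kcal/mol to the computed -12.3 kcal/mol, inside that rule's margin of 1.1 kcal/mol; here the class's rule comes nearer.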